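The bonds that have to be made and broken stand in the labelled reaction `CN(C)C(=O)c1cc[c:2]([C:1](=O)[N:9]=[N+:3]=[N-:7])cc1>>CN(C)C(=O)c1cc[c:2]([N:9]=[C:1]=O)cc1.[N:3]#[N:7]`. As drawn, from left to right, this step is a Curtius rearrangement. One bond forms, C2-N9, and two bonds break, C2-C1 and N9-N3. The reactant `CN(C)C(=O)c1cc[c:2]([C:1](=O)[N:9]=[N+:3]=[N-:7])cc1` is an acyl azide built on a six-membered benzene ring with two substituents in para positions. One of them is a dimethylamide group, whose carbonyl carbon is attached to the ring and whose nitrogen bears two methyl groups; this group carries no label, and none of its bonds stands among those that change. The other substituent is the carbonyl azide unit, attached through C2, a ring carbon that bears no hydrogen. C1 is the carbonyl carbon of this unit: it bears C2, a doubly bonded oxygen and N9, three neighbours in all. N9 is the azide nitrogen bonded to C1; it is single-bonded to C1 and double-bonded to N3. N3 carries a formal positive charge and is double-bonded to the terminal atom N7, which carries a formal negative charge. Two further bonds change their order in the same step: C1-N9 rises to a double bond, and N3-N7 rises to a triple bond. Two molecules result. In the aryl isocyanate `CN(C)C(=O)c1cc[c:2]([N:9]=[C:1]=O)cc1`, the new bond joins N9 to C2, and C1 now bears N9 and the oxygen alone, through two double bonds. N3 and N7 leave as dinitrogen `N#N`, and neither carries a formal charge. Electronic energies in the gas phase, barriers from the reactant at its lowest located minimum; both levels on geometries from B3LYP-D3(BJ)/def2-SVP. Between B3LYP-D3(BJ)/def2-SVP and B3LYP-D3(BJ)/def2-TZVP this step's barrier moves by -6.8 kcal/mol: from 40.9 kcal/mol to 34.1 kcal/mol. In its class, 203 steps computed alike, the same change comes to -5.7 kcal/mol in the median and to between -6.8 kcal/mol and -5.2 kcal/mol in eight of ten: this step lies at the lower edge of that span. For a next step of this class computed alike: add the class's median to the barrier at B3LYP-D3(BJ)/def2-SVP and allow for 1.1 kcal/mol: so near the sum came to the barrier at B3LYP-D3(BJ)/def2-TZVP in eight of ten or more of these steps. Held against this step: the sum, 35.2 kcal/mol, lies 1.1 kcal/mol from the barrier at B3LYP-D3(BJ)/def2-TZVP, 34.1 kcal/mol: inside the allowance.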